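Bonds to make and break in `CSc1c[c:8]([O:5][CH2:3][CH:10]=[CH2:9])[cH:6][cH:2][cH:11]1>>CSC1=C[C:8](=[O:5])[C@H:6]([CH2:9][CH:10]=[CH2:3])[CH:2]=[CH:11]1`: C6-C9 forms, O5-C3 breaks. Go through the drawing slowly, atom by atom, because the rest of the bookkeeping hangs on those two.

The reactant `[CH2:9]=[CH:10][CH2:3][O:5][c:8]1[cH:6][cH:2][cH:11]c(SC)c1` is an aryl allyl ether. O5 is bonded to the ring carbon C8, and from O5 the allyl chain runs C3, C10, C9, with C9 as the terminal methylene carbon. C8 has two ring neighbours bearing hydrogen. One is unlabelled and stands between C8 and the carbon with the methylthio group. The other is C6, opposite the methylthio carbon, and the ring continues from C6 through C2 and C11. Sulfur carries no label, and its bonds stay as they are.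

Now the chain. C3 starts on oxygen and ends as the free methylene end, while C9 starts as the free end and ends on the ring, so the allyl group is attached through its opposite terminus in the product. Inside the chain, C3-C10 rises to a double bond and C10-C9 drops to a single bond.

Now the ring. The product `[CH2:3]=[CH:10][CH2:9][C@@H:6]1[CH:2]=[CH:11]C(SC)=C[C:8]1=[O:5]` is a cyclohexadienone with its ketone at C8, so C8-O5 rises to a double bond. C6-C8 drops to a single bond. C6 keeps its hydrogen and also bears C9, which makes it a tetrahedral stereocentre. C6-C2 drops to a single bond, and C2-C11 rises to a double bond. The ring's other double bond joins the methylthio carbon and the unlabelled carbon next to C8.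

All of this belongs to the same step. At the saddle point O5, C3, C10, C9, C6 and C8 form a ring of six atoms with a boat shape, and C2 and C11 stand outside that ring.

No structure was relaxed in a solvent: each number there rests on single points at the gas-phase geometries and is set against the gas phase; energies are electronic, at B3LYP-D3(BJ)/def2-SVP, the barrier counted from the minimum at the reactant end of the path; 0.5 kcal/mol or less counts as about the same. The calculation gives this step a barrier of 35.9 kcal/mol in the gas phase. For acetonitrile, the conductor-like model lowers the barrier by 1.8 kcal/mol; SMD lowers it by 1.2 kcal/mol. For toluene, the conductor-like model lowers the barrier by 0.9 kcal/mol; SMD lowers it by 0.6 kcal/mol. Of the two solvents in the conductor-like model, acetonitrile gives the lower barrier, by 0.9 kcal/mol. By charge is meant the IAO charge. The labelled atoms as drawn are the allyl carbons C3, C10 and C9, the oxygen O5 and the ring carbons C8, C6, C2 and C11, and the bonds changing at them are C6-C9, O5-C3, C8-O5, C3-C10, C6-C8, C10-C9, C6-C2 and C2-C11. The labelled atoms bear 0.19 e more charge, whatever its sign, at the transition state than at the reactant end of the path. In every 100 steps computed alike whose labelled atoms bear over 0.10 e more charge, signs aside, at the transition state, acetonitrile in the conductor-like model lowers the barrier in 64, raises it in 16 and leaves it about the same in 20: this step belongs to the 64 with the lower barrier; in SMD acetonitrile lowers this step's barrier.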